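Reacting atoms first, and what sits on them. In the ketone `COc1ccccc1[C:8](C)=[O:6]`, the carbonyl carbon C8 bears a methyl group and a benzene ring, and that ring carries a methoxy group on the ring carbon next to the one joined to C8. The carbonyl oxygen O6 has C8 as its only neighbour. In the other molecule, `[BH3-:3][NH3+:1]`, boron B3 carries three hydrogens, one of them H3, and nitrogen N1 carries three hydrogens, one of them H1. B3 and N1 are joined by a single bond, with a formal minus charge on B3 and a formal plus charge on N1.

The whole step as drawn: `[BH3-:3][NH3+:1].COc1ccccc1[C:8](C)=[O:6]>>[BH2:3][NH2:1].COc1ccccc1[C@@H:8](C)[OH:6]`.

The step drawn here, read from left to right, is a transfer of two hydrogens from an amine borane to a carbonyl group.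

Now the bookkeeping, atom by atom. Two bonds form: H1-O6 and H3-C8. Two bonds break: H1-N1 and B3-H3. H3 goes from boron to carbon, and H1 goes from nitrogen to oxygen, all in the same step. The two atoms that give up a hydrogen are neighbours, B3 and N1, and the two atoms that take one are neighbours as well, C8 and O6. C8-O6 drops to a single bond, and the ketone ends as the alcohol `COc1ccccc1[C@@H](C)O`.

Note for later, the neighbour counts. C8 starts with three neighbours and ends with four: the methyl group, the benzene ring, O6 and the former H3. These four are all different, and the alcohol is drawn with one definite configuration at C8. O6 starts with one neighbour and ends with two, C8 and the former H1, as a hydroxyl group.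

On the other side, the product `[BH2:3][NH2:1]` has two hydrogens on B3 and two on N1, which leaves each of these atoms with three neighbours where the starting molecule gave it four. The formal charges of the starting molecule are gone from this product. B3-N1 is drawn single on both sides of the arrow. The methyl group, the benzene ring and the methoxy group come through as drawn, with none of their own bonds changing.

How far a bond has come means the share that it has made of its change in Wiberg bond order between the path's two ends; energies are electronic, at B3LYP-D3(BJ)/def2-SVP, in the gas phase, counted from the complex of the two partners. 14.0 kcal/mol is the barrier, -12.7 kcal/mol the reaction energy. The saddle point has H1-O6 at 1.32 Å (bond order 0.32), H3-C8 at 1.42 Å (bond order 0.39), H1-N1 at 1.17 Å (bond order 0.57) and B3-H3 at 1.35 Å (bond order 0.54). At the saddle point the four forming and breaking bonds have come 38% of their way on the mean; its class, 97 steps computed alike, has a median of 38%, with eight of ten from 35% to 41%: this step lies inside that span. Up to a reaction energy of -15.3 kcal/mol, their median, these steps make up the more downhill half, with saddle points at a median of 38%; the other half at 39%: within a point of each other: in this class the two halves do not part; this step is of the less downhill half. The 87 classes computed alike, cut in three by their median reaction energies: in the most downhill third (-107.9 kcal/mol to -31.5 kcal/mol) the classes' saddle points lie at a median of 27%, in the middle third at 39%, in the third at the uphill end (-9.5 kcal/mol to +39.7 kcal/mol) at 51%; this step's class, at -15.3 kcal/mol, is of the middle third; for related steps textbooks know this direction, the more downhill the earlier the saddle point, as the Hammond postulate. A next step of this step's class has 3 points to allow for around the class's median: eight of ten or more of its steps keep within that.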